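`Br[C:8]#[N+:3][O-:2].C[C:7](C(F)(F)F)=[CH2:4]`

Start with the ring. Five atoms make up the ring in which the bonds change: C8, N3, O2, C4 and C7. I walk around it atom by atom. C8 carries the bromine and is joined to N3. N3 is joined to O2. O2 bears the formal negative charge and N3 the formal positive one. That gives me one partner, a row of three ring atoms. C7 and C4 belong to the other partner, two atoms joined by a double bond. C4 is a methylene end. C7 carries a methyl group and a trifluoromethyl group. Now I write the whole reaction down: `Br[C:8]#[N+:3][O-:2].C[C:7](C(F)(F)F)=[CH2:4]>>C[C@@:7]1(C(F)(F)F)[C:8](Br)=[N:3][O:2][CH2:4]1`.

The step drawn here, read from left to right, is a 1,3-dipolar cycloaddition of a nitrile oxide to an alkene.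

Next I settle what has to change. The row of three ends in C8 and O2. The alkene ends in C7 and C4. Two bonds form: C8-C7 and O2-C4. Each is a new bond. With both in place, the ring is closed. C7-C4 drops to a single bond. C8-N3 is drawn triple on the left and double on the right. I check the neighbours on the right-hand side. C7 has four carbon neighbours: the methyl carbon, the trifluoromethyl carbon, C8 and C4. C8 keeps its bromine and is bonded to N3 and C7. O2 is bonded to N3 and C4.

I fix my terms before any number comes in. Unless the sentence names something else, read every energy as electronic energy at B3LYP-D3(BJ)/def2-SVP in the gas phase and every barrier as measured from the complex of the two partners. By bond order is meant the Wiberg bond order in the IAO basis, by charge the IAO charge.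

I commit to one plain statement about the path. Along the path the bonds change in one stage.

Now I walk the path. I take the two new bonds, C8-C7 and O2-C4, and look at them at a point on the climb. Once 25% of the stretch of the path in which the bonds change lies behind, the electronic energy at B3LYP-D3(BJ)/def2-SVP in the gas phase has come to 11.7 kcal/mol above the complex of the two partners; C8-C7 measures 2.41 Å (bond order 0.17), O2-C4 measures 2.33 Å (0.17).

Where does the transition state lie? The transition state comes at 33% of the stretch of the path in which the bonds change.

How high is it? The climb comes out as a barrier of 12.3 kcal/mol at B3LYP-D3(BJ)/def2-SVP in the gas phase, in electronic energy, above the complex of the two partners. Beside it stands a barrier of 15.8 kcal/mol at ωB97M-V/def2-TZVP//B3LYP-D3(BJ)/def2-SVP in the gas phase, in electronic energy, above the complex of the two partners.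

How far have the two forming bonds come there? The two forming bonds have made 26% of their change in bond order at the transition state, on average: by that measure (under 40% early, over 60% late) it is early; where it lies on the way, in per cent of the stretch, is another measure.

Now the far side of the barrier. I look again at C8-C7 and O2-C4. Once 48% of the stretch of the path in which the bonds change lies behind, the electronic energy at B3LYP-D3(BJ)/def2-SVP in the gas phase has come to 9.9 kcal/mol above the complex of the two partners; C8-C7 measures 2.15 Å (bond order 0.43), O2-C4 measures 2.11 Å (0.41).

From the point at 48% of that stretch the energy has 52.6 kcal/mol yet to fall to the minimum at the product end of the path. The calculation gives a reaction energy of -42.7 kcal/mol at B3LYP-D3(BJ)/def2-SVP in the gas phase, in electronic energy, between the minima at the two ends of the path. This step's reaction energy is better taken from ωB97M-V/def2-TZVP, which on the same geometries gives -50.8 kcal/mol.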